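Start with what the drawing offers: `[CH:5]#[N+:6][NH-:4].C[C@H](C(F)(F)F)[CH:8]=[O:2]>>C[C@H](C(F)(F)F)[C@@H:8]1[NH:4][N:6]=[CH:5][O:2]1`. On the left stands a chain of three atoms. C5 carries one hydrogen and a triple bond to N6, N6 bears the formal positive charge, and N4, joined to N6, carries one hydrogen and the formal negative charge. Beside it stands a carbonyl group: C8 is double-bonded to O2 and carries one hydrogen, and the carbon next to C8 bears a methyl group and a trifluoromethyl group. In the product C5-O2 and N4-C8 are new bonds, and a ring of five atoms is closed: C8, N4, N6, C5 and O2. The product draws C5-N6 as a double bond and O2-C8 as a single bond. As drawn, from left to right, this step is a 1,3-dipolar cycloaddition of a nitrile imine to a carbonyl group.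

What has to be known before anyone quotes a barrier for this step? Which kind of energy is meant? Which level of theory? A convention comes first: energies are given in electronic energy at ωB97M-V/def2-TZVP//B3LYP-D3(BJ)/def2-SVP in the gas phase, unless something else is named, and a barrier is counted from the separated molecules. The calculation finds a 5.0 kcal/mol barrier in electronic energy above the separated molecules at ωB97M-V/def2-TZVP//B3LYP-D3(BJ)/def2-SVP in the gas phase.

Can a sceptic stop at that number? What do the vibrations do to it? Their zero-point contribution leads to a 6.7 kcal/mol barrier in electronic energy with zero-point energy above the separated molecules at ωB97M-V/def2-TZVP//B3LYP-D3(BJ)/def2-SVP in the gas phase. Going from electronic energy to electronic energy with zero-point energy at B3LYP-D3(BJ)/def2-SVP in the gas phase raises the barrier, counted from the separated molecules, by 1.7 kcal/mol.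

And the thermal terms? The next entry is a 5.8 kcal/mol barrier in enthalpy above the separated molecules at ωB97M-V/def2-TZVP//B3LYP-D3(BJ)/def2-SVP in the gas phase. Going from electronic energy to enthalpy at B3LYP-D3(BJ)/def2-SVP in the gas phase moves the barrier, counted from the separated molecules, by 0.8 kcal/mol, which counts as about the same.

What does free energy make of the same saddle point? The answer is an 18.8 kcal/mol barrier in free energy (harmonic, 1 atm) above the separated molecules at ωB97M-V/def2-TZVP//B3LYP-D3(BJ)/def2-SVP in the gas phase. Going from electronic energy to free energy (harmonic, 1 atm) at B3LYP-D3(BJ)/def2-SVP in the gas phase raises the barrier, counted from the separated molecules, by 13.8 kcal/mol.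

That figure treats every vibration alike, so the soft ones need a second look. The treatment of low modes after Grimme gives each vibration an entropy between that of a harmonic oscillator and that of a free rotor, closer to the rotor the softer the vibration, while zero-point energy and enthalpy stay harmonic. Applied here, it leads to a 19.1 kcal/mol barrier in free energy (low modes after Grimme, 1 atm) above the separated molecules at ωB97M-V/def2-TZVP//B3LYP-D3(BJ)/def2-SVP in the gas phase.

Does the standard state matter as well? The harmonic treatment now has a 16.9 kcal/mol barrier in free energy (harmonic, 1 M) above the separated molecules at ωB97M-V/def2-TZVP//B3LYP-D3(BJ)/def2-SVP in the gas phase. The Grimme treatment has a 17.2 kcal/mol barrier in free energy (low modes after Grimme, 1 M) above the separated molecules at ωB97M-V/def2-TZVP//B3LYP-D3(BJ)/def2-SVP in the gas phase.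

One question remains open: do the same structures give the same number at other levels of theory? With the saddle point and the minima on both sides kept as optimised at B3LYP-D3(BJ)/def2-SVP, the barrier in electronic energy above the separated molecules in the gas phase comes to 3.4 kcal/mol at B3LYP-D3(BJ)/def2-SVP, 4.9 kcal/mol at PBE0-D3(BJ)/def2-TZVP, 5.2 kcal/mol at ωB97X-D/def2-SVP and 5.0 kcal/mol at ωB97M-V/def2-TZVP. Each of two levels can also be set against the level of the geometry. Going from B3LYP-D3(BJ)/def2-SVP to PBE0-D3(BJ)/def2-TZVP//B3LYP-D3(BJ)/def2-SVP, in electronic energy in the gas phase, raises the barrier, counted from the separated molecules, by 1.5 kcal/mol. Going from B3LYP-D3(BJ)/def2-SVP to ωB97X-D/def2-SVP//B3LYP-D3(BJ)/def2-SVP, in electronic energy in the gas phase, raises the barrier, counted from the separated molecules, by 1.8 kcal/mol.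

Where does the step lead? The path shows a -46.5 kcal/mol reaction energy in electronic energy between the minima at the two ends of the path at B3LYP-D3(BJ)/def2-SVP in the gas phase. The step has a -53.4 kcal/mol reaction energy in electronic energy between the minima at the two ends of the path at ωB97M-V/def2-TZVP//B3LYP-D3(BJ)/def2-SVP in the gas phase.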